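Student: How high is the barrier for `C=[CH:2]/[C:1](N)=[C:4](/N)O>>C=[C:2]1[C:4](N)(O)[CH:1]1N`, and what does its transition state look like?

Tutor: The forecaster's first thought was that this would be a hydrogen shift coupled to a ring closure, with no partner to help. Let us read the drawing with that thought in mind. In the open chain C1 and C4 share a double bond. C2 sits on C1 and bears H2 and the terminal methylene group. C1 carries an amino group, and C4 carries an amino group and a hydroxyl group. In the product C1, C2 and C4 form a three-membered ring, and the methylene group stays on C2 as an exocyclic double bond. C2-H2 breaks, C1-H2 forms, C4-C2 forms, and C4-C1 drops to a single bond.

Now follow the forecaster's reasoning from there. The forecaster reasoned that the amino and hydroxyl groups would stabilise the conjugated reactant and that losing this conjugation would cost extra. The forecaster pictured H2 bridging C1 and C2 and judged that arrangement to be intrinsically difficult. The product, with its three-membered ring and exocyclic double bond, was expected to lie well above the reactant. The forecaster concluded that the transition state would therefore be late and would look like the product. The ring bond C4-C2 should already be fairly short at that point, and C2-H2 should be well stretched. The forecaster concluded that the barrier would have to pay for the lost conjugation, the new ring and the bridging hydrogen all at once.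

With that forecast on the table, we can turn to the calculation and take the questions one at a time. How high, then, is the climb?

What follows is electronic energy at ωB97M-V/def2-TZVP on geometries from B3LYP-D3(BJ)/def2-SVP in the gas phase wherever nothing else is named, with each barrier counted from the minimum at the reactant end of the path. For this rearrangement the calculation gives a barrier in electronic energy above the minimum at the reactant end of the path at ωB97M-V/def2-TZVP//B3LYP-D3(BJ)/def2-SVP in the gas phase that comes to 99.8 kcal/mol. The blind forecast of 72.0 kcal/mol for the barrier in electronic energy above the minimum at the reactant end of the path at ωB97M-V/def2-TZVP//B3LYP-D3(BJ)/def2-SVP in the gas phase came out 27.8 kcal/mol too low. For the step as a whole, next comes a reaction energy of 30.1 kcal/mol in electronic energy between the minima at the two ends of the path at ωB97M-V/def2-TZVP//B3LYP-D3(BJ)/def2-SVP in the gas phase.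

What kind of saddle point sits at the top of that climb? The optimised structure has a single imaginary frequency of 988i cm-1. The path runs in one stage. Looking at the motion in that mode, C1-H2 makes up 81% of the stretching of the three forming and breaking bonds in the imaginary mode, and C2-H2 makes up 19% of the stretching of the three forming and breaking bonds in the imaginary mode. C4-C2 makes up 0% of the stretching of the three forming and breaking bonds in the imaginary mode.

How does the new ring bond look at that point? The computed path shows C4-C2 measuring 1.47 Å at the product end of the path and C4-C2 measuring 1.56 Å at the transition state. The forecast of 1.85 Å for C4-C2 came out 0.29 Å too long.

And the bond that H2 leaves? Here the path has C2-H2 measuring 1.09 Å at the reactant end of the path and C2-H2 measuring 1.20 Å at the transition state. The forecast of 1.40 Å for C2-H2 came out 0.20 Å too long. On the receiving side of the hydrogen we find C1-H2 measuring 1.61 Å and C1-H2 measuring 1.10 Å at the product end of the path.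

Lengths are one measure, so let us take up the electrons as well. By bond order is meant the Wiberg bond order in the IAO basis, by charge the IAO charge, at B3LYP-D3(BJ)/def2-SVP. The migrating hydrogen shows a charge of 0.14 e on H2 at the reactant end of the path and a charge of 0.18 e on H2 at the transition state. The carbon it leaves shows a charge of -0.14 e on C2 at the reactant end of the path and a charge of -0.13 e on C2 at the transition state.

How far has each bond come at the top? At the saddle point the three bonds that form or break carry a bond order of 0.82 for C4-C2, a bond order of 0.59 for C2-H2 and a bond order of 0.23 for C1-H2. The bond between the two substituted carbons stands at a bond order of 0.94 for C4-C1. Put as progress, C4-C2 has made 86% of its change in bond order. For the hydrogen, C2-H2 has made 37% of its change in bond order, and C1-H2 has made 25% of its change in bond order. On average the three forming and breaking bonds stand at 49% of their change in bond order. The blind forecast that the transition state would be late does not hold: the saddle point is central.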